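The question is which bonds change in the step `N#CC[n:3]1[n:4][c:9](-c2ccccc2)[o:2][c:5]1=O>>N#CC[N-:3][N+:4]#[C:9]c1ccccc1.O=[C:5]=[O:2]` and what barrier it carries. N3 carries a methylene group that bears a cyano group, C9 carries a phenyl group, and C5 carries a carbonyl oxygen. The step drawn here, read from left to right, is a loss of carbon dioxide from a 1,3,4-oxadiazol-2(3H)-one to a nitrile imine.

A five-membered ring joins N3 to N4, N4 to C9, C9 to O2, O2 to C5, and C5 back to N3. Two bonds break, C9-O2 and N3-C5. These two breaks divide the ring into two fragments: C5 with O2 and the carbonyl oxygen, and the open chain of N3, N4 and C9. One fragment is carbon dioxide, in which C5-O2 rises to a double bond and C5 has the two oxygens as its only neighbours. The other fragment is `N#CC[N-:3][N+:4]#[C:9]c1ccccc1`, where the C9-N4 bond is drawn as a triple bond. N4 bears a formal positive charge in this product and N3 a formal negative charge, whereas the reactant as drawn has no formal charges. N3 now has two neighbours, N4 and the methylene carbon. C9 also has two, N4 and a carbon of the phenyl group.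

The geometries are those optimised in the gas phase, and a solvent model enters by single-point energies on them; a barrier is counted from the reactant at its lowest located minimum; barriers are told in electronic energy, at B3LYP-D3(BJ)/def2-SVP. This step has a barrier of 51.8 kcal/mol in the gas phase and one of 48.2 kcal/mol in a conductor-like polarizable continuum model of acetonitrile: a change of -3.6 kcal/mol. Looking at all 111 counted steps of this class, the shifts centre on a median of -4.0 kcal/mol, with eight of ten inside -5.4 kcal/mol to -2.7 kcal/mol; this step belongs to those counted and lies within that span. Turning to a further step of this class, take 4.0 kcal/mol off its barrier in the gas phase to estimate the one in the conductor-like model of acetonitrile; the margin that goes with the estimate is 1.4 kcal/mol, the farthest that the span runs from its median; the margin tells how well the one medium's barrier can stand in for the other's, nothing on the continuum model's accuracy. This step's barrier by the rule is 51.8 kcal/mol less 4.0 kcal/mol, which is 47.8 kcal/mol; in the conductor-like model of acetonitrile the calculation finds 48.2 kcal/mol; the two lie 0.4 kcal/mol apart, inside the margin; had nothing been taken off, 3.6 kcal/mol would lie between the two.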